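`O[CH:6]=[CH2:5].[H]/[N:3]=[C:2](\C)[NH2:8]`

Six atoms make up the ring in which the bonds change at the saddle point: N3, C2, N8, H8, C6 and C5. The partners are the enol `C=CO` and the amidine `[H]/N=C(\C)N`, and the step is written `O[CH:6]=[CH2:5].[H]/[N:3]=[C:2](\C)[NH2:8]>>[H]/[N:8]=[C:2](\C)[NH:3][CH2:5][CH2:6]O`. N3, the doubly bonded nitrogen of the amidine, attaches to the methylene end of the enol, C5, and N3-C5 forms. N8, the amino nitrogen, gives up H8 to C6, the carbon that bears the hydroxyl group: N8-H8 breaks and H8-C6 forms. Two bonds thus form and one breaks. Three further bonds change their order: C2-N8 rises to a double bond, while C2-N3 and C6-C5 each drop to a single bond. The product `[H]/[N:8]=[C:2](\C)[NH:3][CH2:5][CH2:6]O` carries a hydroxyethyl chain on N3, and its carbon-nitrogen double bond now lies at N8.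

How high is the barrier of this step, and how far does that number differ from one level of theory to another? The saddle point and the minima on both sides were optimised at B3LYP-D3(BJ)/def2-SVP; the other levels are single points on those geometries. The level is B3LYP-D3(BJ)/def2-SVP in the gas phase and the energies are given in electronic energy, unless something else is named; a barrier is counted from the separated molecules. Three further levels come in turn, the opening one with the basis set of the geometry's own level, the next two with a common basis set of their own. What does each of them do to the barrier? Set against B3LYP-D3(BJ)/def2-SVP, B3LYP/def2-SVP//B3LYP-D3(BJ)/def2-SVP raises the barrier, counted from the separated molecules, by 4.9 kcal/mol, both in electronic energy in the gas phase. Taking the second of these, set against B3LYP-D3(BJ)/def2-SVP, M06-2X/def2-TZVP//B3LYP-D3(BJ)/def2-SVP raises the barrier, counted from the separated molecules, by 6.5 kcal/mol, both in electronic energy in the gas phase. With the third, set against B3LYP-D3(BJ)/def2-SVP, ωB97M-V/def2-TZVP//B3LYP-D3(BJ)/def2-SVP raises the barrier, counted from the separated molecules, by 6.9 kcal/mol, both in electronic energy in the gas phase.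

What remains is the height itself at each level. The reference for those shifts is a barrier of 34.9 kcal/mol in electronic energy above the separated molecules at B3LYP-D3(BJ)/def2-SVP in the gas phase. The calculation then places the step at a barrier of 39.8 kcal/mol in electronic energy above the separated molecules at B3LYP/def2-SVP//B3LYP-D3(BJ)/def2-SVP in the gas phase. Next comes a barrier of 41.5 kcal/mol in electronic energy above the separated molecules at M06-2X/def2-TZVP//B3LYP-D3(BJ)/def2-SVP in the gas phase. The last of the three levels gives a barrier of 41.8 kcal/mol in electronic energy above the separated molecules at ωB97M-V/def2-TZVP//B3LYP-D3(BJ)/def2-SVP in the gas phase.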